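In the reaction as drawn, `c1c(ccc(c1OC[C:2]#[CH:9])OC)NC(=O)N[C@@H](C)c1ccccc1.[N+:6](=[N:5]Cc1ccc(F)cc1)=[N-:4]>>C(c1ccc(F)cc1)[n:5]1[n:6][n:4][c:2](COc2cc(NC(=O)N[C@H](c3ccccc3)C)ccc2OC)[cH:9]1`, the alkyne of the substrate has two different ends. C9 is the terminal carbon and bears one hydrogen. C2, its neighbour, carries a methylene group joined through oxygen to an aryl ring, and the methoxy and urea groups on that ring stand several bonds from C2. In the fluorobenzyl azide, N5 carries a methylene group joined to a para-fluorophenyl ring, N6 in the middle bears a formal positive charge, and terminal N4 bears a formal negative charge and no substituent. The reaction is a cycloaddition of an azide to a terminal alkyne that gives the 1,4-triazole.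

The product holds a five-membered triazole ring. The new bonds are C9-N5 and C2-N4, and the drawing shows no atom leaving. C9-C2 is drawn triple in the reactant and as a ring bond in the product, while N5-N6 and N6-N4 are drawn double in the azide and as ring bonds in the product.

This leaves several open questions. How long are the two new bonds at the saddle point, and is one of them shorter than the other? What has become there of the three bonds drawn as multiple bonds in the reactants? What is the barrier? OrbMol v2 (a neural network potential) provided geometries and energies. The potential approximates ωB97M-V/def2-TZVPD. Energies and geometries both carry a correction from a small network trained on related steps at the potential's target DFT level.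

The transition state shows lengths of 2.11 Å for C9-N5 and 2.14 Å for C2-N4 at the saddle. Against these stand C9-N5 measuring 1.35 Å at the path's product end and C2-N4 measuring 1.36 Å at the path's product end.

Bond orders come next, and here the charges and the Wiberg bond orders are those of GFN2-xTB. The new bonds carry a bond order of 0.27 for C9-N5 at the saddle and a bond order of 0.28 for C2-N4. The remaining three bonds show a bond order of 2.57 for C9-C2, a bond order of 1.47 for N5-N6 and a bond order of 2.08 for N6-N4.

Energies remain to be considered. One convention applies here: the measure is gas-phase electronic energy, from the complex of the two partners. The computed climb to the transition state comes out as a barrier of 23.2 kcal/mol. For the step as a whole, the calculation returns a -70.6 kcal/mol reaction energy, from start to end of the path. One conformer and arrangement of the partners was followed, and a lower one may exist.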